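Student: When somebody quotes the barrier of this hydrogen shift, which number do they mean?

Start with the structures as drawn. In `CC(C)O[CH2:2]/[CH:5]=[CH:9]\[CH:3]=[CH2:8]`, C2 carries the isopropoxy oxygen, the hydrogen H2, and the neighbouring carbon C5. From C5 a chain of two double bonds runs through C9 and C3 to the terminal methylene carbon C8. On the way to `CC(C)O/[CH:2]=[CH:5]\[CH:9]=[CH:3]/[CH3:8]`, H2-C2 breaks and H2-C8 forms. C2-C5 rises to a double bond, and so does C9-C3, while C5-C9 drops to a single bond, as does C3-C8. The oxygen then stands directly on a double bond, and C8 has become a methyl group.

The forecaster pictured a cyclic hand-over of H2 from one end of the carbon chain to the other, and it expected such a shift to be demanding. The forecaster reasoned that the oxygen lone pair on C2 could feed into the carbon framework at the transition state. It thought the bond from C2 to H2 would be weaker next to an ether oxygen, so the climb should be eased against the unsubstituted parent. For the reaction energy, the forecaster argued that the oxygen joining the extended double-bond system and the more substituted alkene should favour the product, and it expected the Z geometry of both new double bonds to take something back.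

Now a convention is needed: energies are given in electronic energy at ωB97M-V/def2-TZVP//B3LYP-D3(BJ)/def2-SVP in the gas phase, unless something else is named, and a barrier is counted from the reactant at its lowest located minimum. With that convention the saddle point stands at a 38.9 kcal/mol barrier in electronic energy above the reactant at its lowest located minimum at ωB97M-V/def2-TZVP//B3LYP-D3(BJ)/def2-SVP in the gas phase. The blind forecast of 32.0 kcal/mol for the barrier in electronic energy above the reactant at its lowest located minimum at ωB97M-V/def2-TZVP//B3LYP-D3(BJ)/def2-SVP in the gas phase came out 6.9 kcal/mol too low. On the balance between the two sides, the blind forecast of -6.0 kcal/mol for the reaction energy in electronic energy between the separate, relaxed molecules of the two sides at ωB97M-V/def2-TZVP//B3LYP-D3(BJ)/def2-SVP in the gas phase came out 1.1 kcal/mol too high, which counts as a hit.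

Zero-point energy is the vibrational energy that a molecule keeps even in its lowest vibrational state. Adding it leads to a 36.0 kcal/mol barrier in electronic energy with zero-point energy above the reactant at its lowest located minimum at ωB97M-V/def2-TZVP//B3LYP-D3(BJ)/def2-SVP in the gas phase. The next kind is a 35.2 kcal/mol barrier in enthalpy above the reactant at its lowest located minimum at ωB97M-V/def2-TZVP//B3LYP-D3(BJ)/def2-SVP in the gas phase. Then comes a 37.7 kcal/mol barrier in free energy (harmonic, 1 atm) above the reactant at its lowest located minimum at ωB97M-V/def2-TZVP//B3LYP-D3(BJ)/def2-SVP in the gas phase. Treating the low modes differently yields a 37.1 kcal/mol barrier in free energy (low modes after Grimme, 1 atm) above the reactant at its lowest located minimum at ωB97M-V/def2-TZVP//B3LYP-D3(BJ)/def2-SVP in the gas phase. With the other standard state the calculation has a 37.1 kcal/mol barrier in free energy (low modes after Grimme, 1 M) above the reactant at its lowest located minimum at ωB97M-V/def2-TZVP//B3LYP-D3(BJ)/def2-SVP in the gas phase.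

Next the method: keeping the structures of the saddle point and of the minima on both sides as B3LYP-D3(BJ)/def2-SVP gave them, the barrier in electronic energy above the reactant at its lowest located minimum in the gas phase is 34.7 kcal/mol at B3LYP-D3(BJ)/def2-SVP, 37.4 kcal/mol at B3LYP-D3(BJ)/def2-TZVP, 38.9 kcal/mol at M06-2X/def2-TZVP and 38.9 kcal/mol at ωB97M-V/def2-TZVP. Against the geometry's own method, going from B3LYP-D3(BJ)/def2-SVP to B3LYP-D3(BJ)/def2-TZVP//B3LYP-D3(BJ)/def2-SVP, in electronic energy in the gas phase, raises the barrier, counted from the reactant at its lowest located minimum, by 2.7 kcal/mol. Likewise, going from B3LYP-D3(BJ)/def2-SVP to M06-2X/def2-TZVP//B3LYP-D3(BJ)/def2-SVP, in electronic energy in the gas phase, raises the barrier, counted from the reactant at its lowest located minimum, by 4.2 kcal/mol.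

The surroundings come at the end: going from the gas phase to a conductor-like polarizable continuum model of acetonitrile at B3LYP-D3(BJ)/def2-SVP, in electronic energy, raises the barrier, counted from the reactant at its lowest located minimum, by 1.1 kcal/mol. With the second acetonitrile model, going from the gas phase to the SMD (solvation model based on density) continuum model of acetonitrile at B3LYP-D3(BJ)/def2-SVP, in electronic energy, moves the barrier, counted from the reactant at its lowest located minimum, by 0.7 kcal/mol, which counts as about the same. For toluene, going from the gas phase to a conductor-like polarizable continuum model of toluene at B3LYP-D3(BJ)/def2-SVP, in electronic energy, moves the barrier, counted from the reactant at its lowest located minimum, by 0.6 kcal/mol, which counts as about the same, and going from the gas phase to the SMD (solvation model based on density) continuum model of toluene at B3LYP-D3(BJ)/def2-SVP, in electronic energy, moves the barrier, counted from the reactant at its lowest located minimum, by 0.2 kcal/mol, which counts as about the same.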